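A: The forecaster could see the structures and the level and medium, and it was handed the list of bonds that change. It could see no number of the calculation, neither an energy nor a length. The reaction as drawn is `[H]/N=[C:7](/C)[N:3](C)[CH2:4]CO>>C/[N:3]=[CH:4]/CO.[H]/N=[CH:7]\C`.

B: What can anyone read off that drawing?

A: N3 carries a methyl group and stands between C7 and C4. C7 carries a second methyl group and a doubly bonded nitrogen that bears one hydrogen. C4 carries H4 and a hydroxymethyl group. Going across the arrow, C7-H4 forms, C4-H4 breaks, N3-C7 breaks, and C4-N3 rises to a double bond. The reacting atoms C4, H4, C7 and N3 form a ring of four atoms at the transition state.

B: What did the forecaster make of that ring?

A: The forecaster reasoned that a four-center transfer of this kind should be strongly disfavored. It argued that the angles at the migrating hydrogen would be far from linear and that the orbital overlap would be poor.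

B: And the energy balance of the step?

A: The forecaster reasoned that the new bond gained at C4-N3 would be weaker than the single bond lost at N3-C7. It concluded that the step should be markedly endothermic. An endothermic step was expected to have its transition state shifted toward products, which would make this one late. The forecaster guessed a figure for the barrier and a distance for each of C4-H4 and C7-H4.

B: Then on to the calculation. What is the shape of the path?

A: The path runs in one stage. The saddle point on it has a single imaginary frequency of 1220i cm-1.

B: What moves along that mode?

A: C7-H4 makes up 51% of the stretching of the three forming and breaking bonds in the imaginary mode, C4-H4 makes up 47% of the stretching of the three forming and breaking bonds in the imaginary mode, and N3-C7 makes up 2% of the stretching of the three forming and breaking bonds in the imaginary mode.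

B: How high is the climb?

A: Energies are given in electronic energy at ωB97M-V/def2-TZVP//B3LYP-D3(BJ)/def2-SVP in the gas phase, unless something else is named, and a barrier is counted from the minimum at the reactant end of the path. The calculation puts this step at a 99.6 kcal/mol barrier in electronic energy above the minimum at the reactant end of the path at ωB97M-V/def2-TZVP//B3LYP-D3(BJ)/def2-SVP in the gas phase. The blind forecast of 62.0 kcal/mol for the barrier in electronic energy above the minimum at the reactant end of the path at ωB97M-V/def2-TZVP//B3LYP-D3(BJ)/def2-SVP in the gas phase came out 37.6 kcal/mol too low.

B: And the two ends of the path?

A: For those, the computed value is an 18.9 kcal/mol reaction energy in electronic energy between the minima at the two ends of the path at ωB97M-V/def2-TZVP//B3LYP-D3(BJ)/def2-SVP in the gas phase.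

B: Now the bond that H4 leaves.

A: The optimised structures have C4-H4 at 1.10 Å at the reactant end of the path and C4-H4 at 1.32 Å at the transition state. The forecast of 1.40 Å for C4-H4 came out 0.08 Å too long, which counts as a hit.

B: The bond that H4 goes to?

A: Here the geometries have C7-H4 at 1.11 Å at the product end of the path and C7-H4 at 1.43 Å at the transition state. The forecast of 1.35 Å for C7-H4 came out 0.08 Å too short, which counts as a hit.

B: What of the carbon-nitrogen bond that breaks?

A: The same geometries carry N3-C7 at 1.39 Å at the reactant end of the path and N3-C7 at 2.10 Å at the transition state.

B: Can we go from distances to electrons?

A: Yes, and by bond order is meant the Wiberg bond order in the IAO basis, by charge the IAO charge, at B3LYP-D3(BJ)/def2-SVP. The saddle structure carries a bond order of 0.38 for C7-H4 at the transition state, a bond order of 0.49 for C4-H4 and a bond order of 0.38 for N3-C7.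

B: And the bond between N3 and C4?

A: There the structure has a bond order of 1.24 for C4-N3.

B: Where does the charge sit on those two atoms?

A: The calculation sets a charge of -0.20 e on N3 at the reactant end of the path beside a charge of -0.41 e on N3 at the transition state. For the carbon partner it sets a charge of -0.15 e on C4 at the reactant end of the path beside a charge of -0.02 e on C4 at the transition state.

B: How far have the three forming and breaking bonds come at the saddle point?

A: C7-H4 has covered 41% of the way to its product bond order, C4-H4 has covered 48% of the way to its product bond order, and N3-C7 has covered 67% of the way to its product bond order. N3-C7 is further along than C7-H4 at the transition state, and N3-C7 is further along than C4-H4 at the transition state. The three forming and breaking bonds have made 52% of their change in bond order on average at the transition state. The blind forecast that the transition state would be late does not hold: this is a central transition state.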